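`N#Cc1cccc([C@:5]23O[C@H:3]([CH:8]=[CH:1]2)[C:6](C(F)(F)F)=[C:9]3C(F)(F)F)c1`

Look at the reactant as drawn, and start with the groups. C5 carries the cyanophenyl ring, and its neighbour C9 carries a trifluoromethyl group. C3 carries only a hydrogen, and its neighbour C6 carries the second trifluoromethyl group. An oxygen bridges C5 and C3. C1 and C8 share one double bond, and C6 and C9 share another.

Here is the step: `N#Cc1cccc([C@:5]23O[C@H:3]([CH:8]=[CH:1]2)[C:6](C(F)(F)F)=[C:9]3C(F)(F)F)c1>>N#Cc1cccc(-[c:5]2o[cH:3][cH:8][cH:1]2)c1.FC(F)(F)[C:6]#[C:9]C(F)(F)F`. As drawn, from left to right, this step is a retro-Diels-Alder loss of an alkyne from a 7-oxanorbornadiene to a furan.

Which bonds are involved? As drawn, C5-C9 and C3-C6 break. C5-C1 and C8-C3 rise to double bonds, C1-C8 drops to a single bond, and C6-C9 rises to a triple bond.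

What should you expect from the structures alone? The forecaster reasoned that both bonds would break through a single transition state, so the path should run in one stage. The forecaster argued that the aryl ring at C5 would delocalize the character developing at that bridgehead, so C5-C9 should loosen before C3-C6. The forecaster judged the new bonds of the alkyne weaker than the two bonds lost, so it expected an endothermic step with a late transition state. The forecaster reasoned that regaining the furan would pay back part of the cost of unmaking the adduct, and it judged the barrier from those two terms.

Now to the path. From here on, energies are given in electronic energy at B3LYP-D3(BJ)/def2-SVP in the gas phase, unless something else is named, and a barrier is counted from the minimum at the reactant end of the path. Also, bond orders are Wiberg bond orders in the IAO basis.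

Now watch C5-C9 and C3-C6: 1% into the stretch of the path in which the bonds change, the electronic energy at B3LYP-D3(BJ)/def2-SVP in the gas phase stands at 8.9 kcal/mol above the minimum at the reactant end of the path; C5-C9 is 1.71 Å long (bond order 0.84), C3-C6 is 1.58 Å long (0.91).

Where does the transition state lie? The transition state lies at 47% of the stretch of the path in which the bonds change. And what do C5-C9 and C3-C6 look like there? 47% into the stretch of the path in which the bonds change, the electronic energy at B3LYP-D3(BJ)/def2-SVP in the gas phase stands at 28.5 kcal/mol above the minimum at the reactant end of the path; C5-C9 is 2.33 Å long (bond order 0.28), C3-C6 is 2.02 Å long (0.44). The blind forecast that the transition state would be late holds: judged by how far the bond changes have come at the transition state, 62% on average (under 40% early, over 60% late), the transition state is late; the per cent of the stretch says where it lies on the way, which is another measure.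

How high is that saddle point? The calculation gives a barrier of 35.3 kcal/mol in electronic energy above the minimum at the reactant end of the path at ωB97M-V/def2-TZVP//B3LYP-D3(BJ)/def2-SVP in the gas phase. Beside it stands a barrier of 28.5 kcal/mol in electronic energy above the minimum at the reactant end of the path at B3LYP-D3(BJ)/def2-SVP in the gas phase. The blind forecast of 30.0 kcal/mol for the barrier in electronic energy above the minimum at the reactant end of the path at B3LYP-D3(BJ)/def2-SVP in the gas phase came out 1.5 kcal/mol too high, which counts as a hit.

Do C5-C9 and C3-C6 change together or one after the other? C5-C9 is half changed at 33% of the stretch of the path in which the bonds change, and C3-C6 is half changed at 45% of that stretch. The blind forecast that C5-C9 would change before C3-C6 along the path has the numbers leaning its way: they put C5-C9 ahead, though not by enough on every measure for a firm call. As for the number of stages, the forecast that the path would run in one stage holds: along the path the bonds change in one stage.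

Now go on along the path and take C5-C9 and C3-C6 once more: 97% into the stretch of the path in which the bonds change, the electronic energy at B3LYP-D3(BJ)/def2-SVP in the gas phase stands at 18.6 kcal/mol above the minimum at the reactant end of the path; C5-C9 is 2.75 Å long (bond order 0.05), C3-C6 is 2.66 Å long (0.06). At 97% of that stretch the path is not yet at its end: the energy there lies 7.8 kcal/mol above the minimum at the product end of the path. The step as a whole has a reaction energy in electronic energy between the minima at the two ends of the path at B3LYP-D3(BJ)/def2-SVP in the gas phase that comes to 10.8 kcal/mol.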